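The reacting atoms belong to an isocyano group on a benzene ring, and the neighbouring ring carbon carries a trimethylsilylmethyl group: `C[Si](C)(C)Cc1cccc[c:7]1[N+:3]#[C-:5]>>C[Si](C)(C)Cc1cccc[c:7]1[C:5]#[N:3]`. The step drawn here, read from left to right, is a rearrangement of an isocyanide to a nitrile.

In the reactant, the ring carbon C7 holds the isocyano group through N3. N3 is bonded to two atoms, C7 and the terminal carbon C5, and a triple bond joins N3 to C5. As drawn, N3 carries a formal positive charge and C5 a formal negative charge, while the molecule as a whole is neutral. N3 is the one bonded neighbour of C5. The benzene ring has six carbons. Two of them carry substituents, and the other four each carry one hydrogen. C7 has two ring neighbours: one bears a hydrogen, and the other bears the methylene carbon of the side chain. That methylene carbon links the ring to silicon, and the silicon atom also bears three methyl groups, which gives it four bonds to carbon. The side chain keeps all of its bonds through the step, and the ring keeps its six carbons and its four hydrogens. Two bonds change, and both of them are at C7: C7-C5 forms and C7-N3 breaks. N3 and C5 are joined by a triple bond in both structures, and what differs is which of the two atoms is attached to the ring. In the product `C[Si](C)(C)Cc1cccc[c:7]1[C:5]#[N:3]`, the new bond is C7-C5 and the formal charges of the reactant are gone: C7 now bears C5, C5 bears C7 and N3, and N3 is the terminal atom of a cyano group.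

Both barriers count from the reactant at its lowest located minimum, at B3LYP-D3(BJ)/def2-SVP in the gas phase, with geometries and harmonic frequencies of that level; in this class one molecule passes through the saddle point. Vibrations keep half a quantum each even at absolute zero: the zero-point energy; its change on the way to the saddle point goes into the barrier. A correction of -1.6 kcal/mol leads from 42.4 kcal/mol in electronic energy to 40.8 kcal/mol with zero-point energy. Four in five of 192 counted reactions of the class show a correction from -1.8 kcal/mol to -1.6 kcal/mol, median -1.6 kcal/mol. For a further reaction of the class: its electronic barrier less 1.6 kcal/mol, margin 0.2 kcal/mol: enough in at least four of five counted reactions. Here: 42.4 kcal/mol less 1.6 kcal/mol leaves 40.8 kcal/mol, against 40.8 kcal/mol computed: 0.0 kcal/mol apart, inside the margin.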